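`[CH2:5]=[CH:1][CH:9]=[CH2:7].C[N:3]=[O:8]`

Both reactions join `C[N:3]=[O:8]` to a diene. Its nitrogen, N3, bonds to C5 at one end of the diene, and its oxygen, O8, bonds to C7 at the other end. C5-N3 and C7-O8 are the two new bonds. C1-C9 rises to a double bond, while C5-C1, C9-C7 and N3-O8 each drop to a single bond. The ring that closes holds six atoms, and the products are `C[N:3]1[CH2:5][CH:1]=[CH:9][CH2:7][O:8]1` and `CS[C@H]1C=CCON1C`. Both transition states are exo.

The two dienes differ at one place. In the hydrogen member, `[CH2:5]=[CH:1][CH:9]=[CH2:7]`, C5 is a methylene end. In the methylthio member, `[CH2:7]=[CH:9]/[CH:1]=[CH:5]/SC`, C5 carries a methylthio group through its sulfur. The change sits on an atom that gains a bond. C7 is a methylene end in both members.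

What should a sulfur on C5 do to the barrier? The forecaster reasoned that its lone pairs would push electron density into the diene and raise the diene's occupied orbital. It expected a stronger interaction with the empty orbital of the nitrogen-oxygen double bond. The forecaster reasoned that C5 would take on positive character as the ring closed and that sulfur would stabilise it. It thought the group would bring a mild cost at the carbon where nitrogen attaches. The forecaster judged the electronic gain to be strong against that cost and concluded that the methylthio member would have the distinctly lower barrier.

The level is ωB97M-V/def2-TZVP//B3LYP-D3(BJ)/def2-SVP in the gas phase and the energies are given in electronic energy, unless something else is named; a barrier is counted from the separated molecules. On the order of the two barriers, the blind forecast that the methylthio member would have the lower barrier holds: the barrier in electronic energy above the separated molecules at ωB97M-V/def2-TZVP//B3LYP-D3(BJ)/def2-SVP in the gas phase for the hydrogen member, 21.9 kcal/mol, is higher than that for the methylthio member, 20.4 kcal/mol. As for the size of the gap, the blind forecast of 3.0 kcal/mol for the gap by which the methylthio member would lie below the other, both barriers taken in electronic energy above the separated molecules at ωB97M-V/def2-TZVP//B3LYP-D3(BJ)/def2-SVP in the gas phase, came out 1.5 kcal/mol too large, which counts as a hit. From the hydrogen member to the methylthio member, the barrier in electronic energy above the separated molecules at ωB97M-V/def2-TZVP//B3LYP-D3(BJ)/def2-SVP in the gas phase of the methylthio member lies 1.5 kcal/mol below that of the hydrogen member.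

What do the two transition states look like? The group stands on C5. The bond to ask about next is C5-N3. C5-N3 at the transition state of the hydrogen member, 1.93 Å, is shorter than that bond at the transition state of the methylthio member, 2.02 Å. Bond orders are Wiberg bond orders in the IAO basis, at B3LYP-D3(BJ)/def2-SVP. For the share of this bond's change, the share of its change in bond order that C5-N3 has made at the transition state of the hydrogen member, 49%, is larger than that at the transition state of the methylthio member, 43%.

What of the other new bond, at the methylene end? C7-O8 at the transition state of the hydrogen member, 2.29 Å, is longer than that bond at the transition state of the methylthio member, 2.08 Å. The share of its change in bond order that C7-O8 has made at the transition state of the methylthio member, 38%, is larger than that at the transition state of the hydrogen member, 28%.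

How do the bonds of one transition state stand to each other? Taking the hydrogen member by itself, at the transition state of the hydrogen member, C5-N3 is further along than C7-O8, and the transition state of the hydrogen member is early. Turning to the methylthio member, the transition state of the methylthio member is central.

Two more comparisons remain. The barrier in electronic energy above the separated molecules at B3LYP-D3(BJ)/def2-SVP in the gas phase for the hydrogen member, 11.6 kcal/mol, and that for the methylthio member, 10.7 kcal/mol, are about the same. For the closed rings, the reaction energy in electronic energy between the separate, relaxed molecules of the two sides at ωB97M-V/def2-TZVP//B3LYP-D3(BJ)/def2-SVP in the gas phase for the hydrogen member, -35.2 kcal/mol, and that for the methylthio member, -35.4 kcal/mol, are about the same.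

And the C7-O8 distance at the transition state: how does it stand against the barrier?

In this pair the lower barrier in electronic energy above the separated molecules at ωB97M-V/def2-TZVP//B3LYP-D3(BJ)/def2-SVP in the gas phase goes with the shorter C7-O8 distance at the transition state.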